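Which bonds have to be made and broken between the labelled atoms? You can read them off the reaction as drawn: `[cH:11]1[cH:4][n:3][n:6][cH:7][n:2]1.CS[C:9](C)=[CH2:8]>>CS[C@:9]1(C)[C@H:4]2[CH:11]=[N:2][C@H:7]([N:6]=[N:3]2)[CH2:8]1`. The step drawn here, read from left to right, is a Diels-Alder reaction of an azine with an alkene.

What are the two molecules? The azine `[cH:11]1[cH:4][n:3][n:6][cH:7][n:2]1` is a ring of six atoms, three nitrogens and three carbons. Walk round it: C11, C4, N3, N6, C7, N2, and back to C11. N3 and N6 are neighbours, and C7 stands between N6 and N2. Each of the three ring carbons bears one hydrogen. The alkene `[CH2:8]=[C:9](C)SC` has its double bond between C8 and C9. C8 is a methylene end with two hydrogens; C9 bears a methyl group and a methylthio group, joined through sulfur.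

Which bonds are new? Two bonds form, C4-C9 and C7-C8, so C4 and C7, which face each other across the azine ring, are its reacting atoms. Nothing breaks outright: every other change is a change of bond order. C9-C8 drops to a single bond. In the azine ring, C4-N3, N6-C7, C11-C4 and C7-N2 each drop to a single bond, while N3-N6 and C11-N2 each rise to a double bond.

What do you have at the end? The product `CS[C@@:9]1(C)[CH2:8][C@@H:7]2[N:2]=[CH:11][C@H:4]1[N:3]=[N:6]2` is a bicycle with C4 and C7 as its bridgeheads, each still bearing its hydrogen. Three bridges of two atoms join them: N3 and N6, C11 and N2, and the new pair C9 and C8. C9 keeps its methyl and methylthio groups, and C8 is now a ring methylene.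

Gas phase, electronic energies, barriers from the separated molecules; the geometries come from B3LYP-D3(BJ)/def2-SVP. +4.4 kcal/mol: by so much this step's barrier moves from B3LYP-D3(BJ)/def2-SVP, 17.3 kcal/mol, to B3LYP-D3(BJ)/def2-TZVP, 21.7 kcal/mol. In its class, 221 steps computed alike, the same change comes to +4.3 kcal/mol in the median and to between +3.6 kcal/mol and +5.5 kcal/mol in eight of ten: this step lies inside that span. The barrier at B3LYP-D3(BJ)/def2-SVP with the class's median added came within 1.2 kcal/mol of the barrier at B3LYP-D3(BJ)/def2-TZVP in eight of ten or more of these steps: allow for as much on a next step of the class. On this step itself 17.3 kcal/mol with the median added gives 21.6 kcal/mol, 0.1 kcal/mol from the 21.7 kcal/mol at B3LYP-D3(BJ)/def2-TZVP: within that allowance.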